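Which bonds have to be made and broken in `O=[S@@:7]1[CH2:2][C:6](Oc2ccccc2)=[CH:1][CH2:8][O:9]1>>O=[S:7]=[O:9].c1ccc(O[C:6](=[CH2:2])[CH:1]=[CH2:8])cc1`, and what is the barrier of this step? As drawn, from left to right, this step is a retro-hetero-Diels-Alder loss of sulfur dioxide from a sultine to a diene. Two bonds break: C2-S7 and C8-O9. No new bond joins two atoms that are apart in the reactant; what has to be made is extra bonding along links already drawn. C2-C6 rises to a double bond, C1-C8 rises to a double bond, and O9-S7 rises to a double bond. C6-C1, the one carbon-carbon double bond of the reactant, drops to a single bond. The reactant is a single six-membered ring, and its atoms run in the sequence S7, C2, C6, C1, C8, O9 and back to S7. It holds one sulfur, one ring oxygen and four carbons. S7 bears C2, O9 and a second oxygen outside the ring, drawn as a doubly bonded oxo group, and S7 is drawn as a stereocentre. C2 and C8 are methylene carbons: C2 stands between S7 and C6, C8 between C1 and O9. C6 carries a phenoxy group through its oxygen, and C1 carries one hydrogen. The phenyl ring and the oxygen that ties it to C6 stand outside the bonds that change. The two ring bonds that break lie on either side of the ring, and they leave C2, C6, C1 and C8 as one chain. At the saddle point the reacting atoms form a ring of six atoms, and the shape is exo. The products are sulfur dioxide, which holds S7 and O9, and an open-chain diene with methylene ends at C2 and C8 and the phenoxy group on C6. On geometries from B3LYP-D3(BJ)/def2-SVP throughout: electronic energies in the gas phase, with barriers from the reactant at its lowest located minimum. This step's barrier is 20.3 kcal/mol at B3LYP/def2-SVP and 20.2 kcal/mol at B3LYP-D3(BJ)/def2-SVP: it moves by -0.1 kcal/mol. In its class, 96 steps computed alike, the same change comes to -0.5 kcal/mol in the median and to between -2.0 kcal/mol and +0.1 kcal/mol in eight of ten: this step lies inside that span. The class's median move, -0.5 kcal/mol, is small: what counts on a next step of this class computed alike is the allowance: the barrier at B3LYP/def2-SVP with the median added came within 1.5 kcal/mol of the barrier at B3LYP-D3(BJ)/def2-SVP in eight of ten or more of these steps. This step's own sum, 19.8 kcal/mol, misses its barrier at B3LYP-D3(BJ)/def2-SVP by 0.4 kcal/mol: within the allowance; without the median added the miss is 0.1 kcal/mol; this step is one of the 96 steps counted.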